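`[CH:5]#[N+:4][CH2-:7].O=[N+]([O-])[C:3]1=[CH:2]CCCC1`

Two carbon-carbon bonds have to be made here, C5-C2 and C7-C3, and the reaction as drawn shows where they go: `[CH:5]#[N+:4][CH2-:7].O=[N+]([O-])[C:3]1=[CH:2]CCCC1>>O=[N+]([O-])[C@@:3]12CCCC[C@@H:2]1[CH:5]=[N:4][CH2:7]2`. On the ring side, C2-C3 is the double bond of the starting material, and in the drawn product it drops to a single bond; in the other partner, the N4-C5 triple bond drops to a double bond. The step drawn here, read from left to right, is a 1,3-dipolar cycloaddition of a nitrile ylide to an alkene.

Here are the two starting materials, read straight off the scheme. `[CH:5]#[N+:4][CH2-:7]` is a three-atom chain with N4 in the middle, C5 at one end carrying one hydrogen, and C7 at the other end as a methylene. `O=[N+]([O-])[C:3]1=[CH:2]CCCC1` is a ring of six carbons. It carries a nitro group on C3, and the neighbouring ring atom C2 holds one hydrogen. C5 has to reach C2 and C7 has to reach C3, so the nitro group ends up on a carbon shared by two rings. The product `O=[N+]([O-])[C@@:3]12CCCC[C@@H:2]1[CH:5]=[N:4][CH2:7]2` keeps the ring of six and adds a ring of five atoms. C2 and C3 are the two atoms that both rings share.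

What I want from the calculation is the height of the climb, the place of the transition state and the order in which the two bonds form. Throughout, energies are given in electronic energy at B3LYP-D3(BJ)/def2-SVP in the gas phase and a barrier is counted from the complex of the two partners, unless something else is named. Likewise, by bond order is meant the Wiberg bond order in the IAO basis, by charge the IAO charge.

Take the two pairs that have to join, C5 with C2 and C7 with C3: at 25% of the stretch of the path in which the bonds change, the electronic energy at B3LYP-D3(BJ)/def2-SVP in the gas phase is 7.7 kcal/mol above the complex of the two partners, with C5-C2 at 2.26 Å (bond order 0.28), C7-C3 at 2.72 Å (0.13).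

How high is the climb? The calculation puts it at a 7.8 kcal/mol barrier at B3LYP-D3(BJ)/def2-SVP in the gas phase, in electronic energy, above the complex of the two partners, with a 10.1 kcal/mol barrier at ωB97M-V/def2-TZVP//B3LYP-D3(BJ)/def2-SVP in the gas phase, in electronic energy, above the complex of the two partners beside it.

Where does the transition state lie? 28% of the stretch of the path in which the bonds change lies before the transition state. And how far have the forming bonds come at that point? At the transition state the two forming bonds stand, on average, at 24% of their change in bond order; under 40% counts as early and over 60% as late, so it is early; the per cent of the stretch measures something else, the place on the way.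

Do C5-C2 and C7-C3 change together or one after the other? Along the path C7-C3 lags behind C5-C2. Bond by bond, C5-C2 is half changed at 39% of the stretch of the path in which the bonds change, and C7-C3 is half changed at 61% of that stretch. The path runs in one stage.

Now the same two pairs, C5 with C2 and C7 with C3: at 75% of the stretch of the path in which the bonds change, the electronic energy at B3LYP-D3(BJ)/def2-SVP in the gas phase is 25.9 kcal/mol below the complex of the two partners, with C5-C2 at 1.58 Å (bond order 0.94), C7-C3 at 2.15 Å (0.64). The point at 75% of that stretch is not the path's end: its energy stands 34.0 kcal/mol above the minimum at the product end of the path. For the whole step the calculation gives a -59.9 kcal/mol reaction energy at B3LYP-D3(BJ)/def2-SVP in the gas phase, in electronic energy, between the minima at the two ends of the path. On the same geometries the more reliable ωB97M-V/def2-TZVP gives this step a reaction energy of -68.2 kcal/mol.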